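`Br/[C:7](=[CH:4]\CCCC[CH:1]=[CH2:9])[CH:2]=[CH2:3]`

In the structures as drawn, a bromine atom sits on C7, an inner carbon of the diene that runs through C4, C7, C2 and C3. C7 is bonded to C4 and to C2, and C2 carries a hydrogen next to C3, a methylene end. C4, the other end of the diene, bears a chain of four methylene groups that ends at C1. C1 holds a hydrogen and is doubly bonded to C9, a second methylene end. The step as drawn is `Br/[C:7](=[CH:4]\CCCC[CH:1]=[CH2:9])[CH:2]=[CH2:3]>>Br[C:7]1=[CH:2][CH2:3][CH2:9][C@@H:1]2CCCC[C@H:4]21`. As drawn, from left to right, this step is an intramolecular Diels-Alder reaction. Two bonds form: C4-C1 and C3-C9. C7-C2 rises to a double bond, and C4-C7, C2-C3 and C1-C9 each drop to a single bond. The bromine atom stays on C7, and the product has two six-membered rings sharing the C4-C1 bond.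

The saddle point and the minima on both sides were optimised at B3LYP-D3(BJ)/def2-SVP in the gas phase; every other level named below is a single point on those geometries. The ring fusion at the saddle point is trans. How high is the barrier of this step? What do the other levels give for the same saddle point, and how far apart do their numbers lie?

Unless something else is named, barriers are counted from the reactant at its lowest located minimum and given in electronic energy, in the gas phase, at B3LYP-D3(BJ)/def2-SVP. The step has a 19.5 kcal/mol barrier in electronic energy above the reactant at its lowest located minimum at B3LYP-D3(BJ)/def2-SVP in the gas phase. The same basis set with the dispersion term left out gives a 25.6 kcal/mol barrier in electronic energy above the reactant at its lowest located minimum at B3LYP/def2-SVP//B3LYP-D3(BJ)/def2-SVP in the gas phase. Keeping the dispersion term and changing the basis set yields a 19.0 kcal/mol barrier in electronic energy above the reactant at its lowest located minimum at B3LYP-D3(BJ)/6-31G(d)//B3LYP-D3(BJ)/def2-SVP in the gas phase. A different functional on a different basis set delivers a 24.5 kcal/mol barrier in electronic energy above the reactant at its lowest located minimum at M06-2X/def2-TZVP//B3LYP-D3(BJ)/def2-SVP in the gas phase. Another functional on that same basis set yields a 25.8 kcal/mol barrier in electronic energy above the reactant at its lowest located minimum at ωB97X-D/def2-TZVP//B3LYP-D3(BJ)/def2-SVP in the gas phase.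

What about the energy between the two ends of the step? The geometry's own level gives a -42.6 kcal/mol reaction energy in electronic energy between the reactant and the product, each at its lowest located minimum at B3LYP-D3(BJ)/def2-SVP in the gas phase. Taking the levels in the same order, the calculation arrives at a -38.1 kcal/mol reaction energy in electronic energy between the reactant and the product, each at its lowest located minimum at B3LYP/def2-SVP//B3LYP-D3(BJ)/def2-SVP in the gas phase, and then at a -43.1 kcal/mol reaction energy in electronic energy between the reactant and the product, each at its lowest located minimum at B3LYP-D3(BJ)/6-31G(d)//B3LYP-D3(BJ)/def2-SVP in the gas phase. The two remaining levels give a -42.0 kcal/mol reaction energy in electronic energy between the reactant and the product, each at its lowest located minimum at M06-2X/def2-TZVP//B3LYP-D3(BJ)/def2-SVP in the gas phase and a -44.2 kcal/mol reaction energy in electronic energy between the reactant and the product, each at its lowest located minimum at ωB97X-D/def2-TZVP//B3LYP-D3(BJ)/def2-SVP in the gas phase.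

How large is each shift in the barrier, set against the geometry's own level? For the dispersion term, at B3LYP-D3(BJ)/def2-SVP, in electronic energy, the D3(BJ) dispersion term lowers the barrier, counted from the reactant at its lowest located minimum, by 6.1 kcal/mol. With the basis set as the one change, going from B3LYP-D3(BJ)/def2-SVP to B3LYP-D3(BJ)/6-31G(d)//B3LYP-D3(BJ)/def2-SVP, in electronic energy in the gas phase, moves the barrier, counted from the reactant at its lowest located minimum, by 0.5 kcal/mol: the two values count as about the same. For the next level, going from B3LYP-D3(BJ)/def2-SVP to M06-2X/def2-TZVP//B3LYP-D3(BJ)/def2-SVP, in electronic energy in the gas phase, raises the barrier, counted from the reactant at its lowest located minimum, by 5.0 kcal/mol. Finally, going from B3LYP-D3(BJ)/def2-SVP to ωB97X-D/def2-TZVP//B3LYP-D3(BJ)/def2-SVP, in electronic energy in the gas phase, raises the barrier, counted from the reactant at its lowest located minimum, by 6.3 kcal/mol.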